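`[CH2:4]=[CH2:1].COc1ccc([C:6](=[O:7])[O:10][OH:2])cc1`

We stand at the board and begin with what sits on the reacting atoms. C1 and C4 are joined by a double bond and carry only hydrogen. In the other molecule, O2 bears H2 and is bonded to O10, and O10 sits on the carbonyl carbon C6. C6 also carries O7 and a benzene ring, and a methoxy group stands para to C6 on that ring. Drawn in full, the step is `[CH2:4]=[CH2:1].COc1ccc([C:6](=[O:7])[O:10][OH:2])cc1>>[CH2:4]1[CH2:1][O:2]1.COc1ccc([C:6]([OH:7])=[O:10])cc1`. Reading across the arrow, we see that C4-O2 and C1-O2 form, H2-O7 forms, and O2-H2 and O2-O10 break.

The step drawn here, read from left to right, is an epoxidation of an alkene by a peracid (the Prilezhaev reaction).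

How hard should this be? The forecaster reasoned that the bare alkene should be a reluctant nucleophile and that the methoxy group should make O2 a weaker electrophile. Both features were expected to push the barrier up. The forecaster reasoned that the step would trade the weak O2-O10 bond and a pi bond for two strong carbon-oxygen bonds. It expected the step to release energy on balance.

Before we write any energy on the board, we fix the convention: unless something else is named, barriers are counted from the separated molecules and given in electronic energy, in the gas phase, at ωB97M-V/def2-TZVP//B3LYP-D3(BJ)/def2-SVP. The calculation places the saddle point at a 25.9 kcal/mol barrier at ωB97M-V/def2-TZVP//B3LYP-D3(BJ)/def2-SVP in the gas phase, in electronic energy, above the separated molecules. The blind forecast of 17.0 kcal/mol for the barrier in electronic energy above the separated molecules at ωB97M-V/def2-TZVP//B3LYP-D3(BJ)/def2-SVP in the gas phase was 8.9 kcal/mol too low.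

Now we walk through the kinds of energy, starting from that bare electronic number. With zero-point energy we stand at a 26.1 kcal/mol barrier at ωB97M-V/def2-TZVP//B3LYP-D3(BJ)/def2-SVP in the gas phase, in electronic energy with zero-point energy, above the separated molecules. Enthalpy brings us to a 25.7 kcal/mol barrier at ωB97M-V/def2-TZVP//B3LYP-D3(BJ)/def2-SVP in the gas phase, in enthalpy, above the separated molecules. Next on the board goes free energy, with a 35.8 kcal/mol barrier at ωB97M-V/def2-TZVP//B3LYP-D3(BJ)/def2-SVP in the gas phase, in free energy (harmonic, 1 atm), above the separated molecules. Treating the low modes after Grimme, we write a 36.7 kcal/mol barrier at ωB97M-V/def2-TZVP//B3LYP-D3(BJ)/def2-SVP in the gas phase, in free energy (low modes after Grimme, 1 atm), above the separated molecules. A standard state is the reference concentration at which each dissolved species is taken to stand in a free energy, and the molar one is the usual choice for a solute. On that footing we have a 33.9 kcal/mol barrier at ωB97M-V/def2-TZVP//B3LYP-D3(BJ)/def2-SVP in the gas phase, in free energy (harmonic, 1 M), above the separated molecules. The low modes after Grimme then give a 34.8 kcal/mol barrier at ωB97M-V/def2-TZVP//B3LYP-D3(BJ)/def2-SVP in the gas phase, in free energy (low modes after Grimme, 1 M), above the separated molecules.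

So far every count has begun at the separated molecules. Let us move the zero to the complex of the two partners, the minimum at the reactant end of the path. From there we find a 29.1 kcal/mol barrier at ωB97M-V/def2-TZVP//B3LYP-D3(BJ)/def2-SVP in the gas phase, in electronic energy, above the complex of the two partners. Free energy from that same complex gives a 30.6 kcal/mol barrier at ωB97M-V/def2-TZVP//B3LYP-D3(BJ)/def2-SVP in the gas phase, in free energy (harmonic, 1 M), above the complex of the two partners.

Where does the step lead? The separated products lie at a -48.2 kcal/mol reaction energy at ωB97M-V/def2-TZVP//B3LYP-D3(BJ)/def2-SVP in the gas phase, in electronic energy, between the separate, relaxed molecules of the two sides. The blind forecast of -52.0 kcal/mol for the reaction energy in electronic energy between the separate, relaxed molecules of the two sides at ωB97M-V/def2-TZVP//B3LYP-D3(BJ)/def2-SVP in the gas phase was 3.8 kcal/mol too low. We also write down a -56.3 kcal/mol reaction energy at ωB97M-V/def2-TZVP//B3LYP-D3(BJ)/def2-SVP in the gas phase, in electronic energy, between the minima at the two ends of the path. Beside it we note a -57.5 kcal/mol reaction energy at B3LYP-D3(BJ)/def2-SVP in the gas phase, in electronic energy, between the minima at the two ends of the path.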